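The bonds to be made and broken are read from the labelled reaction `CC[C:2](C)=[N+:1]=[N-:3].C[CH:7]=[CH2:6]>>CC[C@:2]1(C)[N:1]=[N:3][CH2:6][C@@H:7]1C`. The step drawn here, read from left to right, is a 1,3-dipolar cycloaddition of a diazo compound to an alkene. Two bonds form, C2-C7 and N3-C6. C2-N1 drops to a single bond, and C7-C6 drops to a single bond. No bond breaks as drawn. The diazo compound is built on C2, which carries a methyl group and an ethyl group and no hydrogen. C2 is double-bonded to N1, and N1 is double-bonded to N3. N1 carries the formal positive charge and N3 the formal negative charge, and the chain of these three atoms ends at N3. The alkene is propene: C7 carries one hydrogen and a methyl group, C6 is the methylene end, and a double bond joins the two. The new bonds pair C2 with the methyl-bearing alkene carbon C7, and the terminal nitrogen N3 with the methylene end C6. At the saddle point the reacting atoms C2, N1, N3, C6 and C7 form a ring of five atoms.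

The product holds a five-membered ring that contains both new bonds. Its two nitrogen atoms stand side by side, joined by a double bond, and carry no formal charge. C2 now bears the methyl group, the ethyl group, N1 and C7. C7 bears one hydrogen, its methyl group, C2 and C6, and C6 bears N3 and two hydrogens. C2 and C7 are stereocentres, each drawn with a defined configuration.

Counted from the separated molecules: electronic energies, gas phase, geometries from B3LYP-D3(BJ)/def2-SVP throughout. At B3LYP-D3(BJ)/def2-SVP this step's barrier is 11.2 kcal/mol, at B3LYP-D3(BJ)/def2-TZVP 13.7 kcal/mol: a move by +2.5 kcal/mol. In its class, 633 steps computed alike, the same change comes to +2.9 kcal/mol in the median and to between +2.1 kcal/mol and +4.3 kcal/mol in eight of ten: this step lies inside that span. For a next step of this class computed alike: add the class's median to the barrier at B3LYP-D3(BJ)/def2-SVP and allow for 1.4 kcal/mol: so near the sum came to the barrier at B3LYP-D3(BJ)/def2-TZVP in eight of ten or more of these steps. For this step the sum is 14.1 kcal/mol and the barrier at B3LYP-D3(BJ)/def2-TZVP 13.7 kcal/mol: 0.4 kcal/mol apart, within the allowance.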